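Look at the groups on and next to the reacting atoms in this step: `O=[C:2]1NC(O)[CH:6]=[C:1]1[OH:9]>>[H]/[O+:9]=[C-:1]\[CH:6]1C(O)N[C:2]1=O`. A class here gathers steps in which the same bonds change; in this step a carbon-carbon bond forms, a carbon-carbon bond breaks, a carbon-oxygen single bond becomes a double bond and a carbon-carbon double bond becomes a single bond; its fellow members are steps that start from one molecule, from a public data set, recomputed here. The class takes in which changing bonds share an atom and leaves out all else in a structure; in size the members go up to 10 non-hydrogen atoms.

What do you find on the reactant? It is a five-membered ring with one nitrogen in it. C2 is a carbonyl carbon with the ring nitrogen as its neighbour. C1 bears the hydroxyl group whose oxygen is O9, and it is bonded to C2 and doubly to C6. C6 carries one hydrogen, and its other ring neighbour is a carbon with a hydroxyl group of its own, itself bonded to the ring nitrogen.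

Which bonds change? C2-C1 breaks and C2-C6 forms. C1-O9 rises to a double bond and C1-C6 drops to a single bond.

What is new in the product? A four-membered ring of C2, C6, the ring nitrogen and the hydroxyl-bearing carbon, with C1 outside that ring as a side group on C6. C1 now has two neighbours, C6 and O9, and a formal negative charge. O9 bears its hydrogen and a formal positive charge.

In this class one molecule passes through the saddle point; its barriers here are measured from the minimum at the reactant end of the path, at B3LYP-D3(BJ)/def2-SVP, gas phase, on that level's own geometries and harmonic frequencies. Zero-point energy is what a molecule's vibrations keep at absolute zero; a barrier takes in its change from starting point to saddle point. For this step the calculation gives 78.0 kcal/mol in electronic energy and 75.5 kcal/mol with zero-point energy: its correction is -2.5 kcal/mol. Counted over 65 of the class's steps, the correction has a median of -1.9 kcal/mol; the middle four fifths reach from -2.5 kcal/mol to -1.4 kcal/mol; the step told here lies at the lower end of that range. For a further step of the class: its electronic barrier less 1.9 kcal/mol, margin 0.6 kcal/mol: enough in at least four of five counted steps. For this step the median correction gives 76.1 kcal/mol, the computed barrier 75.5 kcal/mol: a gap of 0.6 kcal/mol, inside the margin.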